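The bonds that have to be made in `CCC[C:2](=[C:5]=[O:6])[C:3](C)=[O:10].C[C:4]#[CH:8]>>CCC[c:2]1[c:5](=[O:6])[cH:8][c:4](C)[o:10][c:3]1C` are O10-C4 and C5-C8. No pair of atoms bonded in the reactants comes apart. The step drawn here, read from left to right, is a [4+2] cycloaddition of an alpha-oxoketene with an alkyne to a 4H-pyran-4-one.

The oxoketene holds the reacting atoms O10, C3, C2 and C5 in one chain. O10 is the carbonyl oxygen of an acetyl group: it is doubly bonded to C3, and C3 also bears a methyl group. C3 is singly bonded to C2, which bears a propyl group and is doubly bonded to C5. C5 is the carbon of the ketene unit that is doubly bonded to O6. The alkyne is a terminal one: C4 bears a methyl group, C8 bears a hydrogen, and a triple bond joins the two.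

The new bonds join the ends of the chain to the ends of the alkyne. O10 bonds to the methyl-bearing C4, and C5 bonds to the hydrogen-bearing C8. The drawn order changes at four further bonds. O10-C3 drops to a single bond, C3-C2 rises to a double bond, C2-C5 drops to a single bond, and C4-C8 drops to a double bond. The product holds a new six-membered ring of O10, C3, C2, C5, C8 and C4, with O10 as its ring oxygen and O6 as a carbonyl oxygen outside the ring on C5.

Both barriers are electronic energies in the gas phase, counted from the separated molecules, on geometries from B3LYP-D3(BJ)/def2-SVP. 16.2 kcal/mol at B3LYP-D3(BJ)/def2-SVP, 19.6 kcal/mol at B3LYP-D3(BJ)/def2-TZVP: this step's barrier moves by +3.4 kcal/mol between the two. In its class, 127 steps computed alike, the same change comes to +3.4 kcal/mol in the median and to between +2.9 kcal/mol and +4.1 kcal/mol in eight of ten: this step lies inside that span. The barrier at B3LYP-D3(BJ)/def2-SVP with the class's median added came within 0.7 kcal/mol of the barrier at B3LYP-D3(BJ)/def2-TZVP in eight of ten or more of these steps: allow for as much on a next step of the class. On this step itself 16.2 kcal/mol with the median added gives 19.6 kcal/mol, 0.0 kcal/mol from the 19.6 kcal/mol at B3LYP-D3(BJ)/def2-TZVP: within that allowance; with nothing added the two barriers lie 3.4 kcal/mol apart; this step is itself among the 127 steps counted.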